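`FC(F)(F)[C:9]#[N+:3][O-:5].COC(=O)[C:4](CO)=[CH2:8]`

Two bonds have to be made here: C9-C4 forms between the carbon end of one molecule and the substituted alkene carbon of the other, and O5-C8 forms between the oxygen end of the first molecule and the unsubstituted end of the second. Nothing has to be broken outright. C9-N3 drops from a triple to a double bond, and C4-C8 drops to a single bond.

The molecule that supplies C9 is `[O-:5][N+:3]#[C:9]C(F)(F)F`, trifluoroacetonitrile oxide. It is a chain of three reacting atoms, C9, N3 and O5, drawn with a formal positive charge on N3 and a formal negative charge on O5. C9 carries a trifluoromethyl group as its one substituent.

The other molecule is `[CH2:8]=[C:4](CO)C(=O)OC`. Its double bond joins C4 and C8. C8 is a plain methylene end with two hydrogens. C4 carries two groups: a methyl ester, attached through its carbonyl carbon, and a hydroxymethyl group. As drawn, the ester and the hydroxyl pass through the reaction unchanged.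

The product is `COC(=O)[C@:4]1(CO)[CH2:8][O:5][N:3]=[C:9]1C(F)(F)F`, an isoxazoline. Going round its ring of five atoms, one meets C4, C9, N3, O5 and C8, and then C4 again. The formal charges on N3 and O5 are gone from the drawing. The trifluoromethyl group stays on C9, which is now a ring carbon. The ester and the hydroxymethyl group stay on C4, which is now a ring carbon with four different neighbours and is drawn as a stereocentre of one configuration. C4 and C9 are adjacent in the ring, so the trifluoromethyl group and the ester stand on neighbouring ring atoms. C8 is now the ring methylene between C4 and O5.

A card of this reaction's class is counted over 48 reactions that we have computed ourselves, each with a path that joins its two ends; each is, as drawn, a 1,3-dipolar cycloaddition of a nitrile oxide to an alkene; all of them are computed here along the path that bonds the substituted carbon of the alkene to the carbon end of the dipole, pair a nitrile oxide with a 1,1-disubstituted alkene, and vary in the group on the nitrile oxide's carbon and in the group on the acrylate carbon that bears the ester; the same holds of this reaction, which is not one of them. Energies are electronic energies at ωB97M-V/def2-TZVP//B3LYP-D3(BJ)/def2-SVP in the gas phase; a barrier counts from the separated molecules. The card's median barrier, 11.9 kcal/mol, serves as the estimate for this reaction; eight of ten of the card's barriers lie between 9.2 kcal/mol and 14.7 kcal/mol. The card's test on itself: each member is left out in turn and given the median of the others; the mean absolute error is 1.8 kcal/mol, and 58% of the estimates lie within two kcal/mol. Calculated, this reaction's barrier is 11.0 kcal/mol. This barrier lies inside the span in which eight of ten of the card's barriers lie. The estimate missed by 0.9 kcal/mol, too high; that is smaller than the card's mean error of 1.8 kcal/mol. At the saddle point, for C9-C4 the card's middle eight tenths run from 2.20 Å to 2.29 Å; the median of all, 2.24 Å, is the estimate; the calculated length, 2.27 Å, lies 0.03 Å from it; for O5-C8 the card's middle eight tenths run from 2.11 Å to 2.25 Å; the median of all, 2.20 Å, is the estimate; the calculated length, 2.27 Å, lies 0.07 Å from it. In the calculation the two forming bonds are equally long to within 0.03 Å; the estimate makes C9-C4 the longer. By how far its bonds have changed, this is an early transition state.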